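When the amidine `C/C(=N/CN)N(C)N` falls apart into `CN(N)CN` and `CC#N`, which of its bonds has given way at the saddle point, and which has held? That is what you and I will work out together.

Look at the labelled reactant, `C/[C:9](=[N:2]/[CH2:4]N)[N:5](C)N`. C9 carries a methyl group, a double bond to N2 and a single bond to N5. N2 holds the methylene carbon C4, which bears an amino group. N5 holds a methyl group and an amino group of its own. Now look at the products. C4 sits on N5, and C9 and N2 are left as the nitrile of `C[C:9]#[N:2]`.

What has to change, then? One bond forms, C4-N5. Two bonds break, C4-N2 and N5-C9. In the drawn structures C9-N2 rises to a triple bond. The four reacting atoms, C4, N2, C9 and N5, make up a ring of four atoms at the transition state, with the methylene group handed from one nitrogen to the other across C9.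

That leaves you with open questions. How close is C4 to each nitrogen at the saddle point? Does N5 hold on to C9 there?

The saddle point and the energies are the RGD1 data set's: electronic energies at B3LYP-D3/TZVP in the gas phase, each side as the set optimised it, each molecule on its own. The set assigned the saddle point to this reaction with a trained classifier and reports no path followed from it at a DFT level. Bond orders (Wiberg, IAO basis) and IAO charges are ours, at B3LYP-D3(BJ)/def2-SVP on the set's geometries.

Take the distances to begin with. The optimised saddle point has C4-N5 at 2.40 Å and C4-N2 at 2.52 Å and N5-C9 at 1.55 Å at the transition state. How much bonding do these distances carry? On the two breaking bonds, the bond order of C4-N2 at the transition state, 0.27, is smaller than that of N5-C9, 0.81. The new bond appears as C4-N5 with a bond order of 0.23 at the transition state, and the nitrile in the making shows C9-N2 with a bond order of 2.14.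

How far has each bond come, as a share of its own change? On the methylene carbon's old bond, C4-N2 has made 73% of its change in bond order. On the other two, C4-N5 has made 24% of its change in bond order, and N5-C9 has made 19% of its change in bond order. Set side by side, at the transition state, C4-N2 is further along than C4-N5, and at the transition state, C4-N5 and N5-C9 are about equally far along. Are the changes evenly spread? The calculation gives a synchronicity of 0.56 at the transition state. And which side does the saddle point look like? Here on average the three forming and breaking bonds stand at 39% of their change in bond order at the transition state, and the transition state is early.

Now the energies. How high is the climb? It comes out as a 63.8 kcal/mol barrier above the reactant. How do the two sides compare? The step has a reaction energy of 3.2 kcal/mol. And the way back, from the hydrazine and the nitrile? The computed energies leave a reverse barrier of 60.6 kcal/mol above the separate products.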